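`CC(=O)[C:8]#[N+:6][O-:9].CC/[CH:2]=[CH:3]/C`

The ring of atoms in which the bonds change has five members at the saddle point, C8, N6, O9, C2 and C3, in the reaction `CC(=O)[C:8]#[N+:6][O-:9].CC/[CH:2]=[CH:3]/C>>CC[C@@H:2]1[O:9][N:6]=[C:8](C(C)=O)[C@H:3]1C`. As drawn, from left to right, this step is a 1,3-dipolar cycloaddition of a nitrile oxide to an alkene.

The nitrile oxide `CC(=O)[C:8]#[N+:6][O-:9]` supplies a chain of three atoms to that ring. C8 is joined to N6 by a triple bond, and N6 is joined to O9 by a single bond. N6 carries a formal positive charge and O9 a formal negative charge. C8 bears no hydrogen; its one substituent is an acetyl group, whose carbonyl carbon is bonded directly to C8. The alkene `CC/[CH:2]=[CH:3]/C` supplies the other two atoms, C3 and C2, joined by a double bond. Each of these carbons bears one hydrogen. C3 also bears a methyl group and C2 an ethyl group, so the two ends of the double bond differ, and the two groups stand trans across it as drawn.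

Two bonds form in this step. C8-C3 joins the nitrile oxide carbon to the alkene carbon that bears the methyl group. O9-C2 joins the oxygen to the alkene carbon that bears the ethyl group. C8-N6 drops to a double bond, and C3-C2 drops to a single bond. The link between N6 and O9 is drawn as a single bond on both sides of the reaction.

The product `CC[C@@H:2]1[O:9][N:6]=[C:8](C(C)=O)[C@H:3]1C` is a neutral molecule with a five-membered ring, which runs from O9 through N6, C8 and C3 to C2 and back to O9. Its oxygen and nitrogen are neighbours in that ring. C8 keeps the acetyl group and now has bonds to N6 and C3. C3 holds the methyl group and one hydrogen, and it is bonded to C8 and C2. C2 holds the ethyl group and one hydrogen, and it is bonded to C3 and O9. C3 and C2 are thus stereocentres, each drawn with a defined configuration. The acetyl, methyl and ethyl groups stand on the ring with their own bonds unchanged.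

Counted from the complex of the two partners, the energies are electronic, at B3LYP-D3(BJ)/def2-SVP in the gas phase; how far a bond has come is measured by the share made of its change in Wiberg bond order from end to end of the path. 11.2 kcal/mol is the barrier, -43.4 kcal/mol the reaction energy. At the saddle point C8-C3 measures 2.21 Å (bond order 0.26) and O9-C2 measures 2.58 Å (bond order 0.15). At the saddle point the two forming bonds have come 21% of their way on the mean; its class, 1,461 steps computed alike, has a median of 26%, with eight of ten from 21% to 31%: this step lies at the lower edge of that span. Halved at the median of their reaction energies, -34.6 kcal/mol, these steps show a median of 24% at the saddle points of the more downhill half and of 29% in the other half: in this class the bonds have come less far at the saddle points of the more downhill steps; this step is of the more downhill half. Its class beside two others computed alike, in the order of their median reaction energies; each gives that median and the median of how far the bonds have come at the saddle points: this step's own class, 1,461 steps: -34.6 kcal/mol, 26%; 209 steps of the kind a four-electron ring opening of a 2H-oxete: -27.6 kcal/mol, 48%; 46 steps of the kind a 1,3-shift of a silyl group from nitrogen to oxygen: +9.2 kcal/mol, 51%. For steps of this kind the more reliable ωB97M-V/def2-TZVP puts the reaction energy about 10 kcal/mol lower than B3LYP-D3(BJ)/def2-SVP does, which would make it about -53 kcal/mol for this step. At ωB97M-V/def2-TZVP the median reaction energy for this step's class would be about -45 kcal/mol in place of -34.6 kcal/mol.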